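`CO[c:7]1[cH:2][cH:6]c(=O)o[cH:9]1.C[C:1]#[C:3]C(F)(F)F>>CO[C:7]1=[CH:2][C@H:6]2C(=O)O[C@@H:9]1[C:1](C)=[C:3]2C(F)(F)F`

`O=c1o[cH:9][c:7](C(F)(F)F)[cH:2][cH:6]1.C[C:1]#[C:3]C(F)(F)F>>C[C:1]1=[C:3](C(F)(F)F)[C@@H:6]2C(=O)O[C@H:9]1[C:7](C(F)(F)F)=[CH:2]2`

The two reactions shown share their class: either one, taken from left to right as drawn, is a Diels-Alder reaction of a 2-pyrone with an alkyne.

Same in both: the alkyne on the left-hand side, with a methyl group on C1 and a trifluoromethyl group on C3, and the two new bonds on the right-hand side, C6-C3 and C9-C1. No bond breaks in either drawing. The other molecule on the left is a six-membered pyrone ring, with the ring oxygen on C9 and the carbonyl carbon on C6. In the drawing, C7-C9 drops to a single bond, C6-C2 drops to a single bond, and C2-C7 rises to a double bond. C3-C1 is a triple bond on the left-hand side and a double bond on the right-hand side. Each right-hand side is a bridged bicycle: a six-membered carbon ring of C1, C3, C6, C2, C7 and C9, with C6 and C9 also linked through the carbonyl carbon and the ring oxygen.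

The one changed group is the one on C7: methoxy in the methoxy member, trifluoromethyl in the trifluoromethyl member. On the left-hand side it sits on a ring carbon that takes neither new bond, though C7-C9 and C2-C7 both change, and that carbon is next to C9. On the right-hand side it sits on the double bond C2-C7, next to C9, one end of the new bond C9-C1.

Reactants and products keep their gas-phase structures, and the solvent model is applied to these in a single-point calculation; a difference of 1.0 kcal/mol or less is too close to call; above that, the lower reaction energy is the more negative or less positive one; right-hand side less left-hand side, taken between the separate, relaxed molecules of the two sides: that is either member's reaction energy; what is compared throughout is the electronic reaction energy at B3LYP-D3(BJ)/def2-SVP.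

Taken in the gas phase, the reaction energy is -45.3 kcal/mol in the methoxy member's case and -41.0 kcal/mol in the trifluoromethyl member's: the methoxy member is lower in reaction energy by 4.3 kcal/mol.

For the reaction energy in a conductor-like polarizable continuum model of acetonitrile the calculation returns -43.4 kcal/mol for the methoxy member and -39.9 kcal/mol for the trifluoromethyl member; the methoxy member's reaction energy is the lower of the two, by 3.5 kcal/mol.

The trifluoromethyl member's reaction energy less the methoxy member's equals the energy of an exchange on paper, in which the trifluoromethyl member's reaction runs forwards and the methoxy member's backwards.

The shifts from the gas phase to the conductor-like model of acetonitrile are +1.9 kcal/mol (the methoxy member) and +1.1 kcal/mol (the trifluoromethyl member); the difference was +4.3 kcal/mol and becomes +3.5 kcal/mol: a change of 0.8 kcal/mol.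

In this class, where 533 pairs of 315 reactions are counted, the median sizes are 2.0 kcal/mol for the shift of a reaction energy and 0.5 kcal/mol for the change of a difference; in eight pairs out of ten the change stays at 0.9 kcal/mol or less; of 414 pairs with a lower member in the gas phase, that member is still the lower in the conductor-like model of acetonitrile in 383, the other one in none, and the call is too close in 31; this pair was itself counted.

Given a further pair from this class, carry the difference in the gas phase over unchanged; eight times out of ten the difference in the conductor-like model of acetonitrile lies within 0.9 kcal/mol of that; the ranking is kept in 383 of 414 ranked pairs; one reaction energy alone shifts by 2.0 kcal/mol in the median, at least double the 0.5 kcal/mol of a difference; what is measured is the change of medium, not the error of the continuum model.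

The rule, applied to this pair, misses by 0.8 kcal/mol, within the 0.9 kcal/mol allowed; in the gas phase as in the conductor-like model of acetonitrile, the lower reaction energy belongs to the methoxy member.

How often such an estimate holds was counted on some computed cases of the class; for further cases it may hold less often.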